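`CC(C)(C)O/[C:2]([CH:1]=[CH2:9])=[CH:4]/[CH:6]=[CH:11]\[CH3:8]>>CC(C)(C)O[C:2](=[CH:1]/[CH3:9])/[CH:4]=[CH:6]\[CH:11]=[CH2:8]`

`Fc1ccccc1/[C:2]([CH:1]=[CH2:9])=[CH:4]/[CH:6]=[CH:11]\[CH3:8]>>Fc1ccccc1[C:2](=[CH:1]/[CH3:9])/[CH:4]=[CH:6]\[CH:11]=[CH2:8]`

Read from left to right, both reactions drawn here are of one class: each is a [1,7]-sigmatropic hydrogen shift.

One group is all that differs between the two drawings. C2 carries a tert-butoxy group, bound through its oxygen, in the tert-butoxy member, and a 2-fluorophenyl group, bound through a ring carbon, in the 2-fluorophenyl member, with the fluorine on the ring carbon next to that attachment point. Everything else is common to both. Each reactant is an open chain of seven carbons, running C9, C1, C2, C4, C6, C11, C8, with three alternating double bonds and a methyl end at C8. H8 is one of the three hydrogens of that methyl group. In both members the H8-C8 bond breaks and the H8-C9 bond forms. Along the chain, C1-C9 drops to a single bond, C2-C1 rises to a double bond, C4-C2 drops to a single bond, C6-C4 rises to a double bond, C11-C6 drops to a single bond and C8-C11 rises to a double bond. Note on position: C2 is neither end of the hydrogen's bonds; it lies two bonds from C9 and four bonds from C8. Each product is again an open-chain triene, now with a methyl end at C9 and a methylene end at C8.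

Gaps of 1.0 kcal/mol or less are left uncalled; a barrier means, for both members, the height above the reactant at its lowest located minimum; the energies at both levels rest on the geometries optimised at B3LYP-D3(BJ)/def2-SVP; electronic energy and the gas phase hold for every barrier here.

The barriers at B3LYP/def2-SVP are 25.3 kcal/mol for the tert-butoxy member and 24.0 kcal/mol for the 2-fluorophenyl member: the 2-fluorophenyl member has the lower one, by 1.3 kcal/mol.

At B3LYP-D3(BJ)/def2-SVP, the tert-butoxy member has a barrier of 22.9 kcal/mol and the 2-fluorophenyl member one of 22.0 kcal/mol; with 0.9 kcal/mol between the two, the barriers are too close to call.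

The barriers move by -2.4 kcal/mol for the tert-butoxy member and by -2.0 kcal/mol for the 2-fluorophenyl member between B3LYP/def2-SVP and B3LYP-D3(BJ)/def2-SVP; the 2-fluorophenyl member's barrier less the tert-butoxy member's makes a gap of -1.3 kcal/mol before the change and of -0.9 kcal/mol after, a move of 0.4 kcal/mol.

Across 164 counted pairs of 66 reactions in this class, the median size of a barrier's move is 2.3 kcal/mol, that of a gap's move 0.3 kcal/mol; 0.5 kcal/mol or less holds for eight of ten gaps; of the 94 pairs whose gap is called at B3LYP/def2-SVP, the order is kept at B3LYP-D3(BJ)/def2-SVP by 88, turned round by 1 and too close to call for 5; the count holds this pair too.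

If a further pair of this class is in question, carry the gap over from B3LYP/def2-SVP to B3LYP-D3(BJ)/def2-SVP unchanged and allow 0.5 kcal/mol, which covers eight cases of ten; a barrier by itself moves by 2.3 kcal/mol in the median, at least twice as far as a gap (0.3 kcal/mol); the 0.5 kcal/mol comes from the spread of the gaps' moves and holds nothing of the error of either level.

Here the gap moves by 0.4 kcal/mol and so lies within the 0.5 kcal/mol that eight of ten keep; the 2-fluorophenyl member has the lower barrier at B3LYP/def2-SVP; at B3LYP-D3(BJ)/def2-SVP the two are too close to call.

How often such an estimate holds was counted on some computed cases of the class; for further cases it may hold less often.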